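The groups around the bond you asked about are a methyl group, a cyclobutane ring with fluorines on its far carbon, a carbonyl oxygen and a pyrazole ring, all in this drawing: `[O:6]=[C:3]([c:5]1nn(-c2ccc(cc2)Cl)c(-c2ccc(cc2)S(=O)(=O)N)[cH:7]1)[N:4]([CH:1]1CC(F)(F)C1)[CH3:2]`. Your question was how this part of the molecule moves and what the move costs, and the best way in is to read the labels one at a time. N4 holds the methyl carbon C2 and the ring carbon C1, and it is joined to the carbonyl carbon C3. Besides N4, C3 holds O6 and the pyrazole carbon C5. Next to C5 in that ring lie a ring nitrogen on one side and C7, which carries a hydrogen, on the other. Further out, the pyrazole bears a chlorophenyl group on its other ring nitrogen and a phenyl ring with a sulfonamide group on the carbon beside that nitrogen. Those outer rings are far from the moving part, and we can leave them aside. The step is a turn about the bond from carbon to nitrogen of a tertiary amide. The drawing gives the connections and leaves the motion open, which gives us some questions. Which group faces O6 at each end? Where do the groups on N4 go on the way over? Does the turning bond itself change, and does N4 keep its shape? Does the pyrazole stay still while all this happens? What does the climb cost? The origin of the geometries and energies is OrbMol v2 (a neural network potential). Let us begin with the ends of the motion, using O6 as our landmark. C2 and C1 trade places: C2 is on the side of O6 before the turn, C1 after the turn. The dihedral angle O6-C3-N4-C2 goes from about 10° through 64° in the transition structure to about 165°. The torsion O6-C3-N4-C1 runs from about -165° before the turn to -65° at the transition state and to about -5° after the turn. At the saddle point both groups on N4 lean toward O6, one on each face of the carbonyl plane. Now look at the turning bond and at N4. Before the turn C3-N4 is 1.36 Å, at the transition state 1.43 Å, after the turn 1.36 Å. The angle sum at N4 reads about 335° at the saddle point, against 360° before the turn and 359° after the turn. Next, move your eye across C3 to the pyrazole. The group joined through C3-C5 turns as well. The tilt about C3-C5, counted from flat, reads about 5° at the transition state, against about 25° before the turn and about 25° after the turn. C3-C5 passes from 1.49 Å through 1.48 Å at the transition state to 1.49 Å. The potential stands in for ωB97M-V with def2-TZVPD. That leaves your last question, the cost. Counting starts at the starting minimum, with gas-phase electronic energy. The turn takes a climb of 15.9 kcal/mol to the saddle point. The barrier belongs to one starting conformer. A molecule sitting at the end point faces a return barrier of 14.7 kcal/mol. The end lies 1.2 kcal/mol above the start. Only one of the two paths over the top was computed.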